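The ring in which the bonds change at the transition state has five atoms, and they come from the two reactants of `CC(C)(C)[N+:2](=[CH2:5])[O-:8].Br[C:9]#[CH:1]>>CC(C)(C)[N:2]1[CH2:5][C:9](Br)=[CH:1][O:8]1`: C5, N2 and O8 from the nitrone, C9 and C1 from the alkyne. In `[CH2:5]=[N+:2]([O-:8])C(C)(C)C` the nitrogen N2 carries a tert-butyl group, a double bond to the methylene carbon C5 and a single bond to the oxygen O8. As drawn, N2 bears a formal positive charge and O8 a formal negative one. The three atoms form a chain with carbon at one end and oxygen at the other. In `[CH:1]#[C:9]Br` a triple bond joins C9, which carries the bromine, to C1, which carries the hydrogen. Chain and alkyne each have two different ends, which allows two pairings. The product as drawn is the pairing that joins C5 to C9 and O8 to C1. C5-C9 and O8-C1 are the two new bonds. C5-N2 drops to a single bond, and C9-C1 drops to a double bond. N2-O8 is drawn as a single bond on both sides. In `CC(C)(C)[N:2]1[CH2:5][C:9](Br)=[CH:1][O:8]1` the atoms run N2, C5, C9, C1, O8 and back to N2, a five-membered ring with one carbon-carbon double bond. The bromine stays on C9 and the tert-butyl group stays on N2. The formal charges of the nitrone are gone: N2 has three single bonds and O8 has two. Every atom of the two reactants stands in the product, and each hydrogen stays on its carbon. How high is the barrier to this ring closure?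

Each number in a solvent rests on single points at the gas-phase geometries, in electronic energy at B3LYP-D3(BJ)/def2-SVP, and is set against the gas phase; the barrier is counted from the complex of the two partners; up to 0.5 kcal/mol counts as about the same. For this step the calculation gives a barrier of 15.3 kcal/mol in the gas phase. In the conductor-like model acetonitrile raises the barrier by 1.3 kcal/mol and toluene raises it by 0.7 kcal/mol. In SMD acetonitrile leaves the barrier unchanged to the tenth of a kcal/mol and toluene lowers it by 0.3 kcal/mol: both count as about the same as in the gas phase. For acetonitrile SMD leaves the barrier 1.3 kcal/mol below the conductor-like model's, the larger of the two gaps between the models. By charge is meant the IAO charge. The labelled atoms are N2, C5 and O8 of the nitrone and C9 and C1 of the alkyne; at them C5-C9 and O8-C1 form, C5-N2 drops to a single bond and C9-C1 drops to a double bond. The labelled atoms bear 0.27 e less charge, whatever its sign, at the transition state than at the reactant end of the path. Of every 100 steps computed alike whose labelled atoms bear over 0.10 e less charge, signs aside, at the transition state, acetonitrile in the conductor-like model lowers the barrier in 31, leaves it about the same in 36 and raises it in 33: this step is one of the 33 with the higher barrier; in SMD acetonitrile leaves this step's barrier about the same.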